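How high is the barrier when this nitrone adds to the keto ester, and which atoms take part?

Let us read the groups off the drawing before we touch any number: `C1C[N+:3]([O-:8])=[CH:7]C1.COC(=O)[C:5](C(F)(F)F)=[O:2]>>COC(=O)[C@@:5]1(C(F)(F)F)[O:8][N:3]2CCC[C@@H:7]2[O:2]1`.

On the left stands a five-membered ring that holds N3 and C7. N3 carries a formal positive charge and is bonded to O8, which carries a formal negative charge. C7 is the ring carbon double-bonded to N3, and it bears one hydrogen and a ring methylene group. The other ring neighbour of N3 is also a methylene group.

On the right, C5 is a ketone carbon double-bonded to O2. It bears two groups, a trifluoromethyl group and a methyl ester group, and no hydrogen.

So the ring partner offers a chain of three atoms, O8, N3 and C7, and the keto ester offers a unit of two atoms, C5 and O2. Now join the ends. The drawn product pairs O8 with C5 and C7 with O2, so two bonds form: C7-O2 forms and O8-C5 forms. C7-N3 drops to a single bond, and O2-C5 drops to a single bond. No bond breaks outright, and the formal charges are gone from the drawn product.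

The new ring has five atoms, C5, O8, N3, C7 and O2, and it shares C7-N3 with the ring we started from. C5 is now bonded to O8, O2, the trifluoromethyl group and the ester group. C7 is bonded to O2, N3, the ring methylene group and its hydrogen. Both are stereocentres in the drawn product.

The saddle point of this step is the exo one, with the ester carbonyl group s-cis to the reacting O2-C5 double bond. The drawing gives the connections, and the height of that pass takes a calculation.

Energies are electronic, at B3LYP-D3(BJ)/def2-SVP; the barrier is counted from the complex of the two partners; each number in a solvent rests on single points at the gas-phase geometries and is set against the gas phase; 0.5 kcal/mol or less counts as about the same. The calculation arrives at a barrier of 8.5 kcal/mol in the gas phase. Acetonitrile raises the barrier by 0.9 kcal/mol in the conductor-like model and raises it by 1.0 kcal/mol in SMD. Toluene raises the barrier by 0.5 kcal/mol in the conductor-like model and raises it by 0.9 kcal/mol in SMD: the first counts as about the same as in the gas phase. In the conductor-like model the barrier comes out about the same in acetonitrile and in toluene: 0.4 kcal/mol apart. By charge is meant the IAO charge. The labelled atoms are N3, O8 and C7 of the ring partner and C5 and O2 of the keto ester: C7-O2 and O8-C5 form between them, and C7-N3 and O2-C5 each drop to a single bond. The labelled atoms bear about as much charge, whatever its sign, at the transition state as at the reactant end of the path. In every 100 steps computed alike whose labelled atoms bear about as much charge, signs aside, at the transition state, acetonitrile in the conductor-like model lowers the barrier in 46, raises it in 18 and leaves it about the same in 36: this step belongs to the 18 with the higher barrier; in SMD acetonitrile raises this step's barrier.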